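`c1csc([C:7]#[N+:2][O-:6])c1.FC(F)(F)[CH:8]=[CH2:3]`

Five reacting atoms, C7, N2, O6, C8 and C3, form the ring at the saddle point in which the bonds change, and the step that carries them there is drawn as `c1csc([C:7]#[N+:2][O-:6])c1.FC(F)(F)[CH:8]=[CH2:3]>>FC(F)(F)[C@H:8]1[O:6][N:2]=[C:7](c2cccs2)[CH2:3]1`. The step drawn here, read from left to right, is a 1,3-dipolar cycloaddition of a nitrile oxide to an alkene. On the left, C7 stands between the thiophene ring and N2; N2 has the formal positive charge and carries O6, which has the formal negative one. In the alkene, C8 bears the trifluoromethyl group and C3 is the methylene end of the double bond. Two bonds form, C7-C3 and O6-C8, and C3-C8 drops to a single bond. The C7-N2 link, drawn triple on the left, is drawn double on the right. The product is a five-membered ring of O6, N2, C7, C3 and C8, with the trifluoromethyl group on C8 and the thiophene ring on C7.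

The saddle point and the minima on both sides were optimised at B3LYP-D3(BJ)/def2-SVP, and every other level named below is a single point on those geometries. How high does this one saddle point stand at each level, and what reaction energy does each level assign to the step?

The setting, unless another is named: electronic energy, B3LYP-D3(BJ)/def2-SVP, the gas phase, with a barrier measured from the separated molecules. The geometry's own level yields a barrier of 8.1 kcal/mol in electronic energy above the separated molecules at B3LYP-D3(BJ)/def2-SVP in the gas phase. A first single point brings a barrier of 13.0 kcal/mol in electronic energy above the separated molecules at B3LYP/6-31G(d)//B3LYP-D3(BJ)/def2-SVP in the gas phase. The next, on the same basis set, brings a barrier of 6.4 kcal/mol in electronic energy above the separated molecules at B3LYP-D3(BJ)/6-31G(d)//B3LYP-D3(BJ)/def2-SVP in the gas phase. Staying with that basis set, a further functional gives a barrier of 10.8 kcal/mol in electronic energy above the separated molecules at M06-2X/6-31G(d)//B3LYP-D3(BJ)/def2-SVP in the gas phase. A change of basis set under that functional leads to a barrier of 14.9 kcal/mol in electronic energy above the separated molecules at M06-2X/def2-TZVP//B3LYP-D3(BJ)/def2-SVP in the gas phase. The last level, another functional on that basis set, stands at a barrier of 10.4 kcal/mol in electronic energy above the separated molecules at PBE0-D3(BJ)/def2-TZVP//B3LYP-D3(BJ)/def2-SVP in the gas phase.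

Now the reaction energies, level by level in the same sequence. The geometry's own level assigns the step a -44.8 kcal/mol reaction energy in electronic energy between the separate, relaxed molecules of the two sides at B3LYP-D3(BJ)/def2-SVP in the gas phase. The first single point assigns a -42.7 kcal/mol reaction energy in electronic energy between the separate, relaxed molecules of the two sides at B3LYP/6-31G(d)//B3LYP-D3(BJ)/def2-SVP in the gas phase, and the next assigns a -49.1 kcal/mol reaction energy in electronic energy between the separate, relaxed molecules of the two sides at B3LYP-D3(BJ)/6-31G(d)//B3LYP-D3(BJ)/def2-SVP in the gas phase. The third single point arrives at a -55.8 kcal/mol reaction energy in electronic energy between the separate, relaxed molecules of the two sides at M06-2X/6-31G(d)//B3LYP-D3(BJ)/def2-SVP in the gas phase, the fourth at a -48.3 kcal/mol reaction energy in electronic energy between the separate, relaxed molecules of the two sides at M06-2X/def2-TZVP//B3LYP-D3(BJ)/def2-SVP in the gas phase. The last stands at a -48.9 kcal/mol reaction energy in electronic energy between the separate, relaxed molecules of the two sides at PBE0-D3(BJ)/def2-TZVP//B3LYP-D3(BJ)/def2-SVP in the gas phase.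

The shifts of the barrier against the geometry's own level come in that sequence too. To begin with, going from B3LYP-D3(BJ)/def2-SVP to B3LYP/6-31G(d)//B3LYP-D3(BJ)/def2-SVP, in electronic energy in the gas phase, raises the barrier, counted from the separated molecules, by 4.9 kcal/mol. Next, going from B3LYP-D3(BJ)/def2-SVP to B3LYP-D3(BJ)/6-31G(d)//B3LYP-D3(BJ)/def2-SVP, in electronic energy in the gas phase, lowers the barrier, counted from the separated molecules, by 1.7 kcal/mol. For the third single point, going from B3LYP-D3(BJ)/def2-SVP to M06-2X/6-31G(d)//B3LYP-D3(BJ)/def2-SVP, in electronic energy in the gas phase, raises the barrier, counted from the separated molecules, by 2.7 kcal/mol. With the change of basis set, going from B3LYP-D3(BJ)/def2-SVP to M06-2X/def2-TZVP//B3LYP-D3(BJ)/def2-SVP, in electronic energy in the gas phase, raises the barrier, counted from the separated molecules, by 6.8 kcal/mol. Finally, going from B3LYP-D3(BJ)/def2-SVP to PBE0-D3(BJ)/def2-TZVP//B3LYP-D3(BJ)/def2-SVP, in electronic energy in the gas phase, raises the barrier, counted from the separated molecules, by 2.3 kcal/mol.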